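The bonds that have to be made and broken are named by the atom labels of the reaction as drawn, `c1coc([C:4](COC/[CH:8]=[CH:2]/[CH:1]=[CH2:3])=[CH2:6])c1>>c1coc([C@@:4]23COC[C@@H:8]2[CH:2]=[CH:1][CH2:3][CH2:6]3)c1`, which takes `C=C/C=C/COCC(=C)c1ccco1` to `C1=C[C@H]2COC[C@@]2(c2ccco2)CC1`.

As drawn, from left to right, this step is an intramolecular Diels-Alder reaction.

Two bonds form, C3-C6 and C8-C4, and no bond breaks as drawn: the other changes are changes of bond order. The reactant is a single open chain with a furan ring at one end. Its four-carbon unit runs C8, C2, C1, C3. C8 and C2 share a double bond, C2 and C1 a single bond, and C1 and C3 a second double bond. C3 is a terminal methylene carbon, and C2 and C1 each bear one hydrogen. C8 bears one hydrogen and a methylene group, and this group is joined through an ether oxygen and a second methylene group to C4. C4 bears no hydrogen. It holds the furan ring, by the ring carbon next to the furan oxygen, and that second methylene group, and it has a double bond to C6, a terminal methylene carbon.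

The C2-C8 bond drops to a single bond, as do C3-C1 and C6-C4, and C1-C2 rises to a double bond. The furan ring and the ether link hold none of the changing bonds.

New in the product are two rings that share the C8-C4 bond: a six-membered carbocycle of C4, C8, C2, C1, C3 and C6, with its one double bond between C1 and C2, and a five-membered ring of C4, C8, the two methylene carbons and the ether oxygen. C4 now bears four carbon atoms, one of them in the furan ring, and C8 keeps its hydrogen; both are drawn as stereocentres.

Both barriers count from the reactant at its lowest located minimum, at B3LYP-D3(BJ)/def2-SVP, with geometries and harmonic frequencies of that level, as an ideal gas at 298.15 K and 1 atm; in this class one molecule passes through the saddle point. A Gibbs free energy of activation adds to the electronic barrier the changes in zero-point energy, thermal enthalpy and, times minus the temperature, entropy. 19.9 kcal/mol in electronic energy, 23.7 kcal/mol in free energy: a correction of +3.8 kcal/mol. One molecule keeps its translation and nearly all its rotation: the entropy term alone comes to +4.5 kcal/mol. 338 reactions of the class are counted: their median correction is +4.1 kcal/mol, and four of five run from +2.8 kcal/mol to +5.1 kcal/mol; here it lies inside that range. Adding 4.1 kcal/mol to the electronic barrier of each of these reactions gave the one in free energy to within 1.3 kcal/mol in at least four cases in five: the margin to keep. Here: 19.9 kcal/mol plus 4.1 kcal/mol makes 24.0 kcal/mol, against 23.7 kcal/mol computed: 0.3 kcal/mol apart, inside the margin.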